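`C[c:8]1[n:4][n:7][cH:11][n:1][n:10]1.C[CH:5]=[CH2:9]>>C[C@:8]12[N:4]=[N:7][C@H:11]([N:1]=[N:10]1)[CH2:9][C@@H:5]2C`

`C[c:8]1[n:4][n:7][cH:11][n:1][n:10]1.FC(F)(F)[CH:5]=[CH2:9]>>C[C@@:8]12[N:4]=[N:7][C@@H:11]([N:1]=[N:10]1)[CH2:9][C@@H:5]2C(F)(F)F`

Read from left to right, both reactions drawn here are of one class: each is a Diels-Alder reaction of an azine with an alkene or allene.

The single change between the two structures is the group on C5 of the alkene: a methyl group in the methyl member, a trifluoromethyl group in the trifluoromethyl member. The rest of the starting materials is shared. The azine is a six-membered ring of four nitrogens and two carbons, running C8, N4, N7, C11, N1, N10 and back to C8. C8 carries a methyl group and C11 carries a hydrogen. In the alkene, C5 is double-bonded to C9, a methylene end. Two bonds form in both members: C8-C5 and C11-C9. No bond is drawn as breaking outright. Each of C5-C9, C8-N10, C8-N4, N1-C11 and N7-C11 drops to a single bond, while each of N4-N7 and N10-N1 rises to a double bond. The changed group sits directly on C5, an atom that gains a bond. Each product is a bridged bicycle with C8 and C11 as bridgeheads, joined by three two-atom bridges: N4-N7, N10-N1 and C5-C9.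

The level and the medium stay the same throughout: B3LYP-D3(BJ)/def2-SVP, in the gas phase; both kinds of energy are asked on one set of geometries, optimised at B3LYP-D3(BJ)/def2-SVP, with the harmonic frequencies from there; the zero of both barriers is the separated molecules; which barrier is the lower is said only for gaps over 1.0 kcal/mol; to get the zero-point-corrected energy, the harmonic vibrations' zero-point energy is added to the electronic energy.

In electronic energy one finds a barrier of 9.7 kcal/mol for the methyl member and of 12.3 kcal/mol for the trifluoromethyl member: the methyl member has the lower one, by 2.6 kcal/mol.

In the zero-point-corrected energy the barrier is 12.0 kcal/mol for the methyl member and 14.2 kcal/mol for the trifluoromethyl member; between the two lies a gap of 2.2 kcal/mol, the methyl member being the lower.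

Between electronic energy and the zero-point-corrected energy the two barriers move by +2.3 kcal/mol (the methyl member) and +1.9 kcal/mol (the trifluoromethyl member); with its sign, as the trifluoromethyl member's barrier less the methyl member's, the gap reads +2.6 kcal/mol and then +2.2 kcal/mol: a move of 0.4 kcal/mol.

With 406 pairs of 314 reactions of this class counted, the same change of the kind of energy moves a barrier by 1.7 kcal/mol in the median and a pair's gap by 0.2 kcal/mol, sizes without sign; eight of ten gaps move by 0.4 kcal/mol or less; 254 of the pairs have a gap that is called in electronic energy: in the zero-point-corrected energy the order is kept in 242 of these, turned round in none and too close to call in 12; this pair is among those counted.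

If a further pair of this class is in question, the gap in the zero-point-corrected energy is usually found within 0.4 kcal/mol of the gap in electronic energy; a single barrier is another matter: its median move, 1.7 kcal/mol, is at least twice the gap's, 0.2 kcal/mol; these numbers are on the change of the kind of energy alone, not on how true the harmonic treatment is.

Worked on this pair: a move of 0.4 kcal/mol, within the 0.4 kcal/mol that eight of ten keep; and the order stands: the lower barrier is the methyl member's in electronic energy and in the zero-point-corrected energy.

How often such an estimate holds was counted on some computed cases of the class; for further cases it may hold less often.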